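`CC/[CH:1]=[CH:2]/[C+](Cl)[CH:7]=[CH2:9]`

Read from the structures as drawn, an ethyl group sits on C1, one hydrogen sits on C2, one hydrogen sits on C7, and C9 is a methylene end carrying two hydrogens. Chlorine stands next to the reacting atoms, on the unlabelled carbon between C2 and C7, and that same carbon bears the formal positive charge. The step as drawn is `CC/[CH:1]=[CH:2]/[C+](Cl)[CH:7]=[CH2:9]>>CC[C@H:1]1[CH2:9][CH+:7]C(Cl)=[CH:2]1`. As drawn, from left to right, this step is a 4 pi electrocyclic ring closure of a pentadienyl cation.

The reactant is an open cation whose chain of five carbons runs from C1 through C2, the chlorine-bearing carbon and C7 to C9. Two carbon-carbon double bonds flank the cationic carbon, C2-C1 on one side and C9-C7 on the other. The ethyl group lies outside this chain, attached at C1, and the two ends of the chain are C1 and C9. Between these ends C9-C1 forms. In the same step C9-C7 drops to a single bond and C2-C1 drops to a single bond. The ethyl group and the chlorine stay attached where they stood, and neither of their bonds is among those that change. The product, `CC[C@@H:1]1[CH:2]=C(Cl)[CH+:7][CH2:9]1`, has a new five-membered carbon ring: C1 now bears the ethyl group and one hydrogen and is drawn as a stereocentre, C9 is a ring methylene, C7 carries the formal positive charge, and the chlorine-bearing carbon has a double bond to C2.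

Both barriers are electronic energies in the gas phase, counted from the reactant at its lowest located minimum, on geometries from B3LYP-D3(BJ)/def2-SVP. 15.5 kcal/mol at M06-2X/def2-TZVP, 14.3 kcal/mol at ωB97M-V/def2-TZVP: this step's barrier moves by -1.2 kcal/mol between the two. Its class, 188 steps computed alike, has a median of -1.2 kcal/mol for that change, with eight of ten from -1.7 kcal/mol to -0.8 kcal/mol: this step lies inside that span. Add the class's median to a barrier at M06-2X/def2-TZVP: in eight of ten or more of these steps the sum lay within 0.5 kcal/mol of the barrier at ωB97M-V/def2-TZVP; on a next step of the class allow for as much. On this step itself 15.5 kcal/mol with the median added gives 14.3 kcal/mol, 0.0 kcal/mol from the 14.3 kcal/mol at ωB97M-V/def2-TZVP: within that allowance; without the median added the miss is 1.2 kcal/mol; this step is itself among the 188 steps counted.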